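Bonds to make in `C[C:2]#[N+:6][CH2-:5].C/[CH:3]=[CH:1]/C=O>>C[C:2]1=[N:6][CH2:5][C@@H:3](C)[C@@H:1]1C=O`: C2-C1 and C5-C3 are the new ones. As drawn, from left to right, this step is a 1,3-dipolar cycloaddition of a nitrile ylide to an alkene.

Left side: `C[C:2]#[N+:6][CH2-:5]` is the nitrile ylide. C2 carries a methyl group and a triple bond to N6, N6 has the formal positive charge, and the methylene end C5 has the formal negative charge. Its partner `C/[CH:3]=[CH:1]/C=O` is an unsaturated aldehyde: C3 carries a methyl group and one hydrogen, C1 carries the aldehyde group and one hydrogen, and the two groups are drawn trans across the double bond.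

Right side: `C[C:2]1=[N:6][CH2:5][C@@H:3](C)[C@@H:1]1C=O` is a neutral five-membered ring holding one nitrogen. C1-C3 drops to a single bond, and the carbon-nitrogen triple bond of the ylide is a double bond here. C3 and C1 are both stereocentres, each drawn with a defined configuration.

The comparison is of electronic energies in the gas phase; by reaction energy is meant the difference between the separate, relaxed molecules of the two sides; both levels are run on one set of geometries, from B3LYP-D3(BJ)/def2-SVP. This step's reaction energy reads -65.8 kcal/mol at B3LYP-D3(BJ)/def2-SVP and -73.1 kcal/mol at ωB97M-V/def2-TZVP: a shift of -7.3 kcal/mol. For this class (262 counted steps), shifts run from -7.9 kcal/mol to -5.8 kcal/mol in eight cases of ten, with a median of -6.6 kcal/mol; this step, one of those counted, lies inside that span. On a further step of the class, the class's rule gives its reaction energy at ωB97M-V/def2-TZVP as the one at B3LYP-D3(BJ)/def2-SVP less 6.6 kcal/mol; the margin is 1.3 kcal/mol, that span's farthest reach from its median; such a margin covers the move from one level to the other and says nothing of the error left at the second. Worked on this step, -65.8 kcal/mol less 6.6 kcal/mol makes -72.4 kcal/mol; the calculation at ωB97M-V/def2-TZVP has -73.1 kcal/mol; the difference, 0.7 kcal/mol, is inside the margin.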